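Here is a step, `[H]/N=[C:1](/C)[C@@H:4](C)/[C:9](C)=[N:2]/C>>[H]/N=[C:1](/C)[N:2](C)/[C:9](C)=[CH:4]\C`: how much does its barrier depend on the kind of calculation, and what do I allow for on a next step of its class?

Begin with what sits at the reacting atoms as drawn. C1 carries a methyl group and a double bond to a nitrogen that bears one hydrogen. C4, next to it, carries a hydrogen and a methyl group and is a stereocentre. C9, on the other side of C4, carries a methyl group and a double bond to N2, and N2 carries a methyl group of its own. A class means here the same pattern of bonds that form, break or change their order, between the same elements; its members are steps of two public data sets, computed anew.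

Now the whole molecule. The reactant is an open chain with two imine groups, and C4 is the one carbon that links them. The imine at C1 has its N-H bond; the imine at C9 has the methyl group on N2. C1 and N2 are unbonded in the reactant, with C4 and C9 between them.

Setting the two sides next to each other shows what must change. C4-C1 breaks, and C1-N2 forms, so the carbon C1, with its methyl group and its imine nitrogen, passes from C4 to N2. C9-N2 drops to a single bond, and C4-C9 rises to a double bond. The double bond from C1 to its own nitrogen is drawn on both sides. At the saddle point C1, C4, C9 and N2 form a ring of four atoms. What is new in the product is an amidine unit, with N2 as the second nitrogen on C1, and a carbon-carbon double bond on N2, whose end C4 bears a hydrogen and a methyl group.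

The geometries come from B3LYP-D3(BJ)/def2-SVP; the barriers, electronic energies in the gas phase, count from the minimum at the reactant end of the path. From B3LYP/def2-SVP to B3LYP-D3(BJ)/def2-SVP this step's barrier goes from 53.3 kcal/mol to 53.1 kcal/mol: by -0.2 kcal/mol. For that change the class's median is -0.1 kcal/mol over 282 steps computed alike; eight of ten lie between -0.8 kcal/mol and +0.5 kcal/mol; this step lies inside that span. Between B3LYP/def2-SVP and B3LYP-D3(BJ)/def2-SVP the class's median move is small, -0.1 kcal/mol: on a next step of this class computed alike it is the allowance that counts: 0.7 kcal/mol around the barrier at B3LYP/def2-SVP with the median added, as in eight of ten or more of these steps. For this step the sum is 53.2 kcal/mol and the barrier at B3LYP-D3(BJ)/def2-SVP 53.1 kcal/mol: 0.1 kcal/mol apart, within the allowance; taken as it is, the barrier at B3LYP/def2-SVP misses that at B3LYP-D3(BJ)/def2-SVP by 0.2 kcal/mol; this step is itself among the 282 steps counted.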